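`C[O:3][C:4](=O)[C:5](C)(C)[C:9]#N`

I start with the bonds. O3-C9 forms. C5-C9 breaks. C4-O3 breaks. That is the whole ledger of made and broken bonds, so I write it out as `C[O:3][C:4](=O)[C:5](C)(C)[C:9]#N>>C[C:5](C)=[C:4]=O.C[O:3][C:9]#N`.

Now I read the reactant, `C[O:3][C:4](=O)[C:5](C)(C)[C:9]#N`. C5 is the quaternary carbon. It carries two methyl groups, the cyano carbon C9 and the ester carbon C4. O3 is the methoxy oxygen, attached to C4. So O3, C4, C5 and C9 are linked in a chain, and O3 and C9 are its two ends.

What happens when the ends join? The methoxy oxygen takes the cyano group along, and that gives `COC#N`. What stays is C4 with its carbonyl oxygen and C5 with its two methyl groups. C5-C4 rises to a double bond. That fragment is `CC(C)=C=O`.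

At the saddle point the reacting atoms O3, C4, C5 and C9 form a ring of four atoms. I keep that shape in mind and move on.

Now I need energies, and for that a convention. Here the level is B3LYP-D3(BJ)/def2-SVP in the gas phase and the energies are given in electronic energy, unless something else is named; a barrier is counted from the minimum at the reactant end of the path. The saddle point and the minima on both sides were optimised there. Every other level is a single point on those structures.

My questions are these. What does the dispersion term do to this barrier? What does a change of level do to it? How high is the barrier at each level?

Shifts come before absolute values. I take the dispersion term as my opening item: at B3LYP-D3(BJ)/def2-SVP, in electronic energy, the D3(BJ) dispersion term moves the barrier, counted from the minimum at the reactant end of the path, by 0.3 kcal/mol, which counts as about the same.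

Next I change level. The single points show that, set against B3LYP-D3(BJ)/def2-SVP, ωB97M-V/def2-TZVP//B3LYP-D3(BJ)/def2-SVP raises the barrier, counted from the minimum at the reactant end of the path, by 3.4 kcal/mol, both in electronic energy in the gas phase.

Now the barriers themselves, in that order of levels. In the calculation the barrier in electronic energy above the minimum at the reactant end of the path in the gas phase, always with the saddle point and the minima on both sides as optimised at B3LYP-D3(BJ)/def2-SVP, comes to 81.4 kcal/mol at B3LYP-D3(BJ)/def2-SVP, 81.7 kcal/mol at B3LYP/def2-SVP and 84.8 kcal/mol at ωB97M-V/def2-TZVP.

The reaction energies get their own turn. At the geometry's own level I find a reaction energy in electronic energy between the minima at the two ends of the path at B3LYP-D3(BJ)/def2-SVP in the gas phase that comes to 47.8 kcal/mol. With the dispersion term left out, the two ends of the path are separated by a reaction energy in electronic energy between the minima at the two ends of the path at B3LYP/def2-SVP//B3LYP-D3(BJ)/def2-SVP in the gas phase that comes to 46.4 kcal/mol. The remaining single points yield a reaction energy in electronic energy between the minima at the two ends of the path at ωB97M-V/def2-TZVP//B3LYP-D3(BJ)/def2-SVP in the gas phase that comes to 50.5 kcal/mol.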